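`COC[C:3]#[N+:1][S-:9].CS[CH:7]=[CH2:5]>>COC[C:3]1=[N:1][S:9][CH2:5][C@@H:7]1SC`

`[CH:3]#[N+:1][S-:9].CS[CH:7]=[CH2:5]>>CS[C@H:7]1[CH:3]=[N:1][S:9][CH2:5]1`

Taken from left to right as drawn, the one reaction is a 1,3-dipolar cycloaddition of a nitrile sulfide to an alkene and so is the other.

Same in both: the alkene on the left-hand side, with C5 as its methylene end and C7 as the carbon bearing the methylsulfanyl group, joined by the C7-C5 double bond. Same too is the core of the other left-hand molecule, the nitrile sulfide: a chain of C3, N1 and S9, with a C3-N1 triple bond, a positive formal charge on N1 and a negative one on S9. The right-hand side of each reaction is one molecule, a five-membered ring running C3, N1, S9, C5, C7 and back to C3. Two bonds are new there: C3-C7 and S9-C5. In the ring, C3-N1 is a double bond and C7-C5 a single bond, and the two formal charges are gone. All atom pairs bonded on the left are still bonded on the right.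

Now the one change of group. The methoxymethyl member has a methoxymethyl group on C3; the hydrogen member has a hydrogen atom there. C3 is itself an atom whose bonds change, and the group stands directly on it on both sides: on the nitrile carbon at the left, on the ring carbon bonded to N1 and C7 at the right.

What is compared throughout is the electronic reaction energy in the gas phase; two reaction energies within 1.0 kcal/mol of each other are too close to call; otherwise the more negative one is named as the lower; the four numbers rest on the structures optimised at B3LYP-D3(BJ)/def2-SVP; right-hand side less left-hand side, taken between the separate, relaxed molecules of the two sides: that is either member's reaction energy.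

At B3LYP/def2-SVP the reaction energy of the methoxymethyl member is -37.0 kcal/mol and that of the hydrogen member -38.5 kcal/mol, so that the hydrogen member lies 1.5 kcal/mol lower.

The reaction energies at B3LYP-D3(BJ)/def2-SVP are -46.9 kcal/mol (the methoxymethyl member) and -46.0 kcal/mol (the hydrogen member): too close to call, the difference being 0.9 kcal/mol.

The hydrogen member's reaction energy less the methoxymethyl member's equals the energy of an exchange on paper, in which the hydrogen member's reaction runs forwards and the methoxymethyl member's backwards.

Putting B3LYP-D3(BJ)/def2-SVP in place of B3LYP/def2-SVP shifts the methoxymethyl member's reaction energy by -9.9 kcal/mol and the hydrogen member's by -7.5 kcal/mol; the difference was -1.5 kcal/mol and becomes +0.9 kcal/mol: a change of 2.4 kcal/mol.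

For this class the count runs over 1,131 pairs, which draw on 621 reactions: this change of level shifts a reaction energy by 10.1 kcal/mol and the difference within a pair by 0.9 kcal/mol, median sizes; in eight pairs out of ten the difference changes by at most 1.9 kcal/mol; of 879 pairs with a lower member at B3LYP/def2-SVP, that member is still the lower at B3LYP-D3(BJ)/def2-SVP in 792, the other one in 6, and the call is too close in 81; this pair is part of that count.

For a pair of the class that was not counted, estimate the difference at B3LYP-D3(BJ)/def2-SVP by the one at B3LYP/def2-SVP; eight times out of ten the two lie within 1.9 kcal/mol; the ranking is kept in 792 of 879 ranked pairs; single reaction energies are shifted at least twice as much, 10.1 kcal/mol against 0.9 kcal/mol in the median; agreement between the two settings is counted; the accuracy of either level is a separate matter.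

This pair: a change of 2.4 kcal/mol in the difference, outside the 1.9 kcal/mol that covers eight pairs in ten; the hydrogen member lies lower at B3LYP/def2-SVP, while at B3LYP-D3(BJ)/def2-SVP no lower member can be named.

How often such an estimate holds was counted on some computed cases of the class; for further cases it may hold less often.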